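`COC(=O)c1ccc([C@H:4]2[CH2:8][C:2](OC)=[N:6]2)cc1`

One bond has to be broken here, C8-C4, and no bond forms between atoms that start out unbonded. C8-C2 rises to a double bond, N6-C4 rises to a double bond, and C2-N6 drops to a single bond. The reaction as drawn is `COC(=O)c1ccc([C@H:4]2[CH2:8][C:2](OC)=[N:6]2)cc1>>COC(=O)c1ccc(/[CH:4]=[N:6]/[C:2](OC)=[CH2:8])cc1`.

The reactant, `COC(=O)c1ccc([C@H:4]2[CH2:8][C:2](OC)=[N:6]2)cc1`, is built on a four-membered ring of three carbons and one nitrogen. Around that ring, C4 carries one hydrogen and a benzene ring, C8 is a methylene group with two hydrogens, C2 carries a methoxy group and is doubly bonded to N6, and N6 has no substituent. C8 links C4 to C2, and N6 links C2 to C4 on the other side. The benzene ring carries a methyl ester group para to C4. C4 is the one stereocentre of the reactant, drawn with a defined configuration.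

The product, `[CH2:8]=[C:2](/[N:6]=[CH:4]/c1ccc(C(=O)OC)cc1)OC`, is an open-chain azadiene and an isomer of the reactant: no atom is gained or lost, and no hydrogen moves from one atom to another. Its chain runs from the methylene end C8 through C2 and N6 to C4. The methoxy group stays on C2, which now stands between the methylene end and the nitrogen. C4 keeps its hydrogen and the benzene ring with the para ester group, and it is the imine carbon, drawn in the (E) form. The product has no stereocentre. The bonds of the benzene ring and of the ester group stay as drawn in both molecules. These two drawings fix the connectivity of the two ends and say nothing of the path between them.

For this reaction's class there is a card, counted over 41 reactions that we computed ourselves; as drawn, each is a four-electron ring opening of a 1-azetine, and each has a path that joins its two ends; all of them are computed here along the path that forms the new carbon-nitrogen double bond in the (E) form, and start from a 2-methoxy-1-azetine with a group at position 4; of this reaction the same holds, and the card was counted without it. The level is ωB97M-V/def2-TZVP//B3LYP-D3(BJ)/def2-SVP in the gas phase, the energies are electronic, and a barrier counts from the minimum at the reactant end of the path. The card's barriers have a median of 34.8 kcal/mol, which is the card's estimate for this reaction; eight of ten lie between 27.7 kcal/mol and 38.9 kcal/mol. How far such an estimate carries, the members show: left out in turn and given the median of the others, they are missed by 2.9 kcal/mol on the mean; for 54% of them the estimate lies within two kcal/mol. Calculated, this reaction's barrier is 34.3 kcal/mol. This barrier lies inside the span in which eight of ten of the card's barriers lie. The estimate missed by 0.5 kcal/mol, too high; that is smaller than the card's mean error of 2.9 kcal/mol. At the saddle point, for C8-C4 the card's middle eight tenths run from 2.12 Å to 2.17 Å; the median of all, 2.16 Å, is the estimate; the calculated length, 2.16 Å, lies 0.00 Å from it. Judged by how far the bond changes have come, the transition state is central.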